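Start with the groups you can read off the drawing: an oxygen on a benzene ring, an allyl chain on that oxygen, and a dimethylamino group on the same ring, `CN(C)c1c[c:3]([O:5][CH2:2][CH:4]=[CH2:7])[cH:6][cH:9][cH:11]1>>CN(C)C1=C[C:3](=[O:5])[C@H:6]([CH2:7][CH:4]=[CH2:2])[CH:9]=[CH:11]1`. The step drawn here, read from left to right, is a Claisen-type [3,3]-sigmatropic rearrangement of an allyl vinyl or allyl aryl ether, sulfide or amine.

What sits at the reacting atoms? C3 is the ring carbon that bears O5, and O5 holds the allyl chain through the methylene carbon C2. From C2 you walk to C4, which carries one hydrogen, and on to the terminal methylene carbon C7, joined to C4 by a double bond. C6 is a ring carbon next to C3, and it carries a hydrogen. Where is the dimethylamino group? It stands on an unlabelled ring carbon para to C6, and a second unlabelled ring carbon, bearing a hydrogen, lies between it and C3. On the other side, C11 and C9 lead round to C6.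

Which bonds change? O5-C2 breaks and C6-C7 forms, and you can see that the allyl chain is now attached to the ring through its other end. In the chain, C2-C4 rises to a double bond and C4-C7 drops to a single bond. C3-O5 rises to a double bond. In the ring, C6-C3 drops to a single bond, C6-C9 drops to a single bond, and C9-C11 rises to a double bond. At the saddle point, C3, O5, C2, C4, C7 and C6 form a six-membered ring, a chair, with C9 and C11 outside it. The product is a cyclohexadienone, a ketone at C3, with C6 now bearing a hydrogen and the allyl chain.

The geometries come from B3LYP-D3(BJ)/def2-SVP; the barriers, electronic energies in the gas phase, count from the reactant at its lowest located minimum. This step's barrier is 36.3 kcal/mol at B3LYP/def2-SVP and 33.0 kcal/mol at B3LYP-D3(BJ)/def2-SVP: it moves by -3.3 kcal/mol. Of its class 2,091 steps are computed alike: for them that move has a median of -3.3 kcal/mol, and eight of ten lie between -5.2 kcal/mol and -1.6 kcal/mol: this step lies inside that span. The barrier at B3LYP/def2-SVP with the class's median added came within 1.9 kcal/mol of the barrier at B3LYP-D3(BJ)/def2-SVP in eight of ten or more of these steps: allow for as much on a next step of the class. For this step the sum is 33.0 kcal/mol and the barrier at B3LYP-D3(BJ)/def2-SVP 33.0 kcal/mol: 0.0 kcal/mol apart, within the allowance.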